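The groups around the reacting atoms can be read straight off the drawing: `Clc1cc(Nc2ncnc3nc[nH]c23)c(OC[CH:6]=[CH2:2])[c:1]c1>>Clc1cc(Nc2ncnc3nc[nH]c23)c2[c:1](c1)[CH2:2][CH:6]CO2`. C1 is the ring carbon that carries the radical, and it sits right next to the ring carbon bearing the ether oxygen. That oxygen holds a methylene, and the methylene holds C6, which is double-bonded to the terminal carbon C2. On the other side of the oxygen-bearing carbon, the ring carries the nitrogen link to a fused bicyclic heterocycle. Chlorine stands on the ring with one ring carbon between it and C1. The reaction is a six-membered ring closure by an aryl radical onto an allyl group. The bond C2-C1 forms, C2-C6 becomes single, and the product carries its radical on C6.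

The forecaster reasoned that an aryl radical is very reactive and unstabilized. It reasoned that trading a pi bond for a strong carbon-carbon sigma bond should be strongly exothermic, so the transition state should be early, with a long forming bond. The forecaster expected the ring constraint to compress that bond slightly. The forecaster judged the tether to be the main penalty on the barrier, since the radical orbital would have to reach the far end of the alkene. Freezing the rotations of the allyl chain should add an entropy cost to the free energy barrier.

Now to the forming bond: the computed structure has C2-C1 at 2.33 Å at the transition state. The forecast of 2.32 Å for C2-C1 ended up 0.01 Å too short. For the two alkene carbons, the computation gives C2-C6 of length 1.32 Å at the start of the path, C2-C6 measuring 1.34 Å at the saddle and C2-C6 measuring 1.48 Å at the product end of the path.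

How high is the climb? Barriers count from the starting minimum, in gas-phase free energy (298 K, 1 atm, Grimme's treatment of low modes). OrbMol v2 (a neural network potential) gave geometries and energies. The closure has a barrier that comes to 7.1 kcal/mol. The blind forecast of 10.5 kcal/mol for the barrier came out 3.4 kcal/mol too high. For the step overall, the calculation comes to a reaction energy of -37.9 kcal/mol from one end of the path to the other. One starting conformer stands behind the barrier. The potential approximates ωB97M-V/def2-TZVPD.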